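Which bonds have to be made and which broken in `[CH:1]#[N+:4][NH-:6].c1csc([C:3]#[CH:5])c1>>c1csc(-[c:3]2[cH:1][n:4][nH:6][cH:5]2)c1`? As drawn, from left to right, this step is a 1,3-dipolar cycloaddition of a nitrile imine to an alkyne. Two bonds have to be made, C1-C3 and N6-C5. And which have to be broken? None outright: C1-N4 and C3-C5 are triple bonds on the left, and both stand as ring bonds on the right, with their atoms still joined. N4 and N6 also stay bonded to each other.

What does each partner bring to these bonds? The nitrile imine, `[CH:1]#[N+:4][NH-:6]`, is a chain of three heavy atoms. C1 carries one hydrogen and is joined to N4 by the triple bond. N4 carries the formal positive charge and bears no hydrogen. N6 carries the formal negative charge and one hydrogen, and a single bond joins it to N4. Hydrogens are the only substituents on this chain.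

The alkyne, `[CH:5]#[C:3]c1cccs1`, is a thiophene ring with an ethynyl group on the carbon next to sulfur. C3 is the alkyne carbon joined to that ring. C5 is the terminal alkyne carbon, and it carries one hydrogen.

Which end of the chain meets which alkyne carbon? C1 meets C3, the carbon with the thiophene ring, and N6 meets C5, the carbon with the hydrogen.

What is new in `c1csc(-[c:3]2[cH:1][n:4][nH:6][cH:5]2)c1`? You now have a pyrazole ring of five atoms, closed by C1-C3 and N6-C5. In that ring, C3 bears the thiophene ring, C1, C5 and N6 each bear one hydrogen, and N4 bears none. The formal charges are gone.

Electronic energies in the gas phase, barriers from the separated molecules; both levels on geometries from B3LYP-D3(BJ)/def2-SVP. This step's barrier is 6.5 kcal/mol at B3LYP-D3(BJ)/def2-SVP and 9.1 kcal/mol at B3LYP-D3(BJ)/def2-TZVP: it moves by +2.6 kcal/mol. Eight of ten of the 103 steps of its class computed alike show a move between +2.0 kcal/mol and +3.6 kcal/mol, with a median of +2.5 kcal/mol: this step lies inside that span. The barrier at B3LYP-D3(BJ)/def2-SVP with the class's median added came within 1.1 kcal/mol of the barrier at B3LYP-D3(BJ)/def2-TZVP in eight of ten or more of these steps: allow for as much on a next step of the class. Held against this step: the sum, 9.0 kcal/mol, lies 0.1 kcal/mol from the barrier at B3LYP-D3(BJ)/def2-TZVP, 9.1 kcal/mol: inside the allowance.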